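`CO[B:1](OC)[C@@H:3]1[CH:7]=[CH:5][C:8](c2cccnc2)=[CH:4]1`

The dimethoxyboryl group of the reactant, with boron B1 carrying two methoxy groups, stands on C3, the one saturated carbon of a five-membered carbon ring; C3 also bears a hydrogen. Boron has three neighbours, two oxygens and C3, and no atom carries a formal charge. Next to C3 lie C7 and C4, each a ring carbon with one hydrogen, and each doubly bonded: C7 to C5, C4 to C8. C5 bears one hydrogen, while C8 bears no hydrogen but a pyridine ring, attached through the pyridine carbon two bonds from its nitrogen. The reacting atoms C3 and C7 each stand one atom away from C8: C3 through C4, C7 through C5. The reaction as drawn is `CO[B:1](OC)[C@@H:3]1[CH:7]=[CH:5][C:8](c2cccnc2)=[CH:4]1>>CO[B:1](OC)[C@H:7]1[CH:3]=[CH:4][C:8](c2cccnc2)=[CH:5]1`. As drawn, from left to right, this step is a [1,5]-sigmatropic shift of a boryl group around a cyclopentadiene ring. The two sides of this step are mirror images of one molecule, which a drawing without stereo marks does not show: the step is degenerate. B1-C3 breaks and B1-C7 forms, carrying boron across to an adjacent ring atom. In the same step, C7-C5 drops to a single bond and C8-C4 drops to a single bond, while C3-C4 rises to a double bond and C5-C8 rises to a double bond. In the product, C7 is the saturated ring carbon, bearing B1 and its hydrogen, and C3 is a doubly bonded ring carbon with its one hydrogen. Electronic energies in the gas phase, barriers from the reactant at its lowest located minimum; both levels on geometries from B3LYP-D3(BJ)/def2-SVP. The barrier of this step: 16.0 kcal/mol at B3LYP-D3(BJ)/def2-SVP; 17.1 kcal/mol at B3LYP-D3(BJ)/def2-TZVP; the move, +1.1 kcal/mol. Its class, 61 steps computed alike, has a median of +0.7 kcal/mol for that change, with eight of ten from +0.3 kcal/mol to +1.1 kcal/mol: this step lies at the upper edge of that span. The barrier at B3LYP-D3(BJ)/def2-TZVP of a next step computed alike is estimated by its barrier at B3LYP-D3(BJ)/def2-SVP with the class's median added, give or take 0.4 kcal/mol: it held in eight of ten or more of these steps. If nothing is added, this step's barrier at B3LYP-D3(BJ)/def2-SVP is 1.1 kcal/mol off the one at B3LYP-D3(BJ)/def2-TZVP; with the median added the sum reads 16.7 kcal/mol and misses by 0.4 kcal/mol: within the allowance. This step is itself among the 61 steps counted.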